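We start at the board with the step as drawn: `CC[N+:3](=[CH2:8])[O-:1].c1coc(C[C:4]#[CH:2])n1>>CC[N:3]1[CH2:8][C:4](Cc2ncco2)=[CH:2][O:1]1`. Look at what sits on the reacting atoms. In `[CH2:8]=[N+:3]([O-:1])CC`, N3 carries an ethyl group and the formal positive charge, O1 carries the formal negative charge, and C8 is a methylene end with two hydrogens. In `[CH:2]#[C:4]Cc1ncco1`, C2 is the terminal alkyne carbon with its hydrogen, and C4 carries a methylene bridge to an oxazole ring. Two bonds form, C8-C4 and O1-C2. C8-N3 drops to a single bond and C4-C2 drops to a double bond. The product `CC[N:3]1[CH2:8][C:4](Cc2ncco2)=[CH:2][O:1]1` has a five-membered ring of N3, C8, C4, C2 and O1.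

The step drawn here, read from left to right, is a 1,3-dipolar cycloaddition of a nitrone to an alkyne.

Now let us see what could be expected from these structures alone. The forecaster reasoned that neither partner carried strong activation. It reasoned that the oxazole would be only weakly withdrawing through the saturated spacer. It expected an ordinary frontier orbital gap to set the barrier. For the overall energy, the forecaster reasoned that two pi bonds would be traded for two new sigma bonds. It thought the triple bond a poor place for pi electrons and expected a strongly exothermic step.

We need a number for the climb, and first a convention. Here the level is ωB97M-V/def2-TZVP//B3LYP-D3(BJ)/def2-SVP in the gas phase, energies are told in electronic energy and a barrier is measured from the complex of the two partners, save where something else is named. The calculation puts the climb at a 19.4 kcal/mol barrier in electronic energy above the complex of the two partners at ωB97M-V/def2-TZVP//B3LYP-D3(BJ)/def2-SVP in the gas phase. The blind forecast of 15.0 kcal/mol for the barrier in electronic energy above the complex of the two partners at ωB97M-V/def2-TZVP//B3LYP-D3(BJ)/def2-SVP in the gas phase was 4.4 kcal/mol too low.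

We now walk through the kinds of energy on that same saddle point. First we write down a 20.0 kcal/mol barrier in electronic energy with zero-point energy above the complex of the two partners at ωB97M-V/def2-TZVP//B3LYP-D3(BJ)/def2-SVP in the gas phase. Next on the board goes an 18.9 kcal/mol barrier in enthalpy above the complex of the two partners at ωB97M-V/def2-TZVP//B3LYP-D3(BJ)/def2-SVP in the gas phase. Then we reach a 21.6 kcal/mol barrier in free energy (harmonic, 1 atm) above the complex of the two partners at ωB97M-V/def2-TZVP//B3LYP-D3(BJ)/def2-SVP in the gas phase. Treating the low modes after Grimme brings us to a 21.3 kcal/mol barrier in free energy (low modes after Grimme, 1 atm) above the complex of the two partners at ωB97M-V/def2-TZVP//B3LYP-D3(BJ)/def2-SVP in the gas phase.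

For a dissolved species, the standard state of a free energy is the fixed reference concentration at which that species is counted. On that footing we have a 21.6 kcal/mol barrier in free energy (harmonic, 1 M) above the complex of the two partners at ωB97M-V/def2-TZVP//B3LYP-D3(BJ)/def2-SVP in the gas phase. With the low modes treated as before, we write a 21.3 kcal/mol barrier in free energy (low modes after Grimme, 1 M) above the complex of the two partners at ωB97M-V/def2-TZVP//B3LYP-D3(BJ)/def2-SVP in the gas phase.

Now we keep the structures and change the method. Level after level on the same structures (the saddle point and the minima on both sides, from B3LYP-D3(BJ)/def2-SVP), the barrier in electronic energy above the complex of the two partners in the gas phase reads 15.7 kcal/mol at B3LYP-D3(BJ)/def2-SVP, 17.8 kcal/mol at M06-2X/6-31G(d), 20.7 kcal/mol at M06-2X/def2-TZVP, 17.9 kcal/mol at ωB97X-D/def2-SVP and 19.4 kcal/mol at ωB97M-V/def2-TZVP. Along that row, going from B3LYP-D3(BJ)/def2-SVP to M06-2X/6-31G(d)//B3LYP-D3(BJ)/def2-SVP, in electronic energy in the gas phase, raises the barrier, counted from the complex of the two partners, by 2.1 kcal/mol. Next on the row, going from B3LYP-D3(BJ)/def2-SVP to M06-2X/def2-TZVP//B3LYP-D3(BJ)/def2-SVP, in electronic energy in the gas phase, raises the barrier, counted from the complex of the two partners, by 5.0 kcal/mol. We note as well that going from B3LYP-D3(BJ)/def2-SVP to ωB97X-D/def2-SVP//B3LYP-D3(BJ)/def2-SVP, in electronic energy in the gas phase, raises the barrier, counted from the complex of the two partners, by 2.2 kcal/mol.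

The surrounding medium comes last. The barrier, counted from the complex of the two partners, rises by 1.7 kcal/mol on the way from the gas phase into a conductor-like polarizable continuum model of acetonitrile, at B3LYP-D3(BJ)/def2-SVP, in electronic energy. Beside it we note that the barrier, counted from the complex of the two partners, rises by 1.5 kcal/mol on the way from the gas phase into the SMD (solvation model based on density) continuum model of acetonitrile, at B3LYP-D3(BJ)/def2-SVP, in electronic energy. The barrier, counted from the complex of the two partners, moves by 0.9 kcal/mol on the way from the gas phase into a conductor-like polarizable continuum model of toluene, at B3LYP-D3(BJ)/def2-SVP, in electronic energy: the two values count as about the same. On the last line of the board, the barrier, counted from the complex of the two partners, moves by 0.7 kcal/mol on the way from the gas phase into the SMD (solvation model based on density) continuum model of toluene, at B3LYP-D3(BJ)/def2-SVP, in electronic energy: the two values count as about the same.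

As for where the step leads, the blind forecast of -40.0 kcal/mol for the reaction energy in electronic energy between the minima at the two ends of the path at ωB97M-V/def2-TZVP//B3LYP-D3(BJ)/def2-SVP in the gas phase was 3.6 kcal/mol too high. The step ends with a reaction energy of -43.6 kcal/mol in electronic energy between the minima at the two ends of the path at ωB97M-V/def2-TZVP//B3LYP-D3(BJ)/def2-SVP in the gas phase. We also find a reaction energy of -41.9 kcal/mol in electronic energy between the minima at the two ends of the path at B3LYP-D3(BJ)/def2-SVP in the gas phase.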